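The forecaster saw the drawn structures, the bonds that change, the level, the medium and the question asked; it saw no number of the calculation, neither an energy nor a length. The step as drawn is `COc1ccccc1[C@H]1CO[C@@]2(CCC[N@H+:3]([C@@:9](Oc3ccccc3)(OC(C)(C)C)[O-:10])[C@@H]2c2ccccc2)C1.c1cc[c:6](=[O:1])[nH:2]c1>>c1c(cccc1)[C@@H]1[C@@]2(C[C@H](CO2)c2ccccc2OC)CCC[N:3]1[C@:9](OC(C)(C)C)(Oc1ccccc1)[OH:10].[c:6]1([OH:1])cccc[n:2]1`. What happens here is a proton relay by way of 2-pyridone that turns a zwitterionic tetrahedral adduct into the neutral one.

The substrate is spiro-fused: a six-membered ring containing nitrogen and a five-membered ring containing oxygen share one carbon. The five-membered ring bears a methoxyphenyl group, and the six-membered ring bears a phenyl group on the carbon next to the shared one. The ring nitrogen N3 carries H3 and a formal positive charge. N3 is bonded to C9, which also bears O10 with a formal negative charge, a phenoxy group and a tert-butoxy group. The pyridone carries H2 on its ring nitrogen N2, and its ring carbon C6, next to N2, bears the carbonyl oxygen O1. Two bonds form, O10-H2 and H3-O1, and two break, N3-H3 and N2-H2. In the products N3 is a neutral nitrogen, O10 is a hydroxyl oxygen on C9, and O1 is the hydroxyl oxygen of a hydroxypyridine.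

The forecaster reasoned that charge separation in the substrate would be costly in the gas phase. It concluded that neutralising those charges should give a low transition state. The groups around C9 should hinder the alignment of the partners only slightly. Loss of zero-point energy in the two stretching modes should keep the free energy barrier low. The forecaster judged the alkoxide oxygen O10 to be by far the strongest base present. It expected H2 to be clearly stretched away from N2 at the saddle and roughly shared with O10. The ammonium proton H3 should need negative charge to develop on O1 before it moved. It would stay on N3 at the transition state, with O1 close to it.

Then comes the calculation. The source of geometries and energies is OrbMol v2 (a neural network potential). Energies are gas-phase free energy (298 K and 1 atm, low modes after Grimme), measured from the minimum on the reactant side; at the start of the path the molecules form one complex.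

For this relay the calculation gives a barrier of 5.4 kcal/mol. The blind forecast of 4.0 kcal/mol for the barrier came out 1.4 kcal/mol too low. Beside that height stands a 2.9 kcal/mol reaction energy, between the two end minima, with the products still together as one complex. One conformer and arrangement of the partners was followed, and a lower one is not ruled out.

Now the hydrogen H2, on the pyridone side. The reactant has an N2-H2 separation of 1.05 Å at the path's start, and the saddle point has N2-H2 measuring 1.57 Å in the transition state. The forecast of 1.30 Å for N2-H2 proved 0.27 Å too short. On the oxygen side of H2, the saddle point shows O10-H2 at 1.04 Å in the transition state, and the product has O10-H2 measuring 0.99 Å at the path's end.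

How far have these bonds changed at the saddle point? GFN2-xTB provided the Wiberg bond orders. For H2 the computed structure has a bond order of 0.16 for N2-H2 in the transition structure and a bond order of 0.69 for O10-H2. For H3 it has a bond order of 0.49 for N3-H3 and a bond order of 0.39 for H3-O1. Among the carbon-oxygen bonds it has a bond order of 1.27 for O1-C6 and a bond order of 1.07 for C9-O10.

The hydrogen H3 sits in the reactant with an N3-H3 separation of 1.04 Å at the reactant end. Across the two nitrogens at the saddle point, N3-H3 at the saddle, 1.25 Å, is shorter than N2-H2, 1.57 Å. The product has H3-O1 measuring 0.99 Å at the path's product end. Back at the saddle point, the computation yields H3-O1 measuring 1.27 Å at the transition state. The forecast of 1.40 Å for H3-O1 lay 0.13 Å too long. The potential stands in for ωB97M-V/def2-TZVPD. The energy of the saddle point was lowered by three tenths of a kcal/mol, to match DFT on similar steps.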